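`CO[c:8]1o[cH:9][cH:1][cH:3]1.O=C(C(F)(F)F)[CH:7]=[CH2:5]`

What does exchanging the trifluoroacetyl group on C7 for a nitro group do to the step in which `CO[c:8]1[cH:3][cH:1][cH:9]o1` adds to a vinyl partner? Both reactions start from this same furan, whose C8 carries the methoxy group and the ring oxygen, and whose C9 carries the ring oxygen and a hydrogen. Both partners have a methylene end, C5, joined by a double bond to C7. In both reactions two new bonds form in the same step, C8-C5 and C9-C7, and C3-C1 rises to a double bond, while C5-C7, C8-C3 and C9-C1 drop to single bonds. The furan oxygen ends up as a bridge between C8 and C9. The reacting atoms form a ring of six atoms at the transition state, with the exo shape in both members.

One thing differs: the group on C7. In `[CH2:5]=[CH:7]C(=O)C(F)(F)F` C7 bears the trifluoroacetyl group, attached through its carbonyl carbon; in `[CH2:5]=[CH:7][N+](=O)[O-]` it bears the nitro group, attached through nitrogen. The change sits directly on an atom that gains a bond, and C5 lies next to that atom. How high is the barrier in each member, how far has each new bond come, and what charge sits on the two vinyl carbons?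

For the energies, barriers are counted from the separated molecules; unless something else is named they are given in electronic energy, in the gas phase, at ωB97M-V/def2-TZVP//B3LYP-D3(BJ)/def2-SVP. In the calculation, going from the trifluoroacetyl member to the nitro member raises the barrier in electronic energy above the separated molecules at ωB97M-V/def2-TZVP//B3LYP-D3(BJ)/def2-SVP in the gas phase by 1.5 kcal/mol, from 13.5 kcal/mol to 15.0 kcal/mol.

Now the two transition states. Here by bond order is meant the Wiberg bond order in the IAO basis, by charge the IAO charge, at B3LYP-D3(BJ)/def2-SVP. On the reaction path, the transition state is central in both members. C7 carries the group, and C9-C7 is the new bond at that atom. How far has it come? The share of its change in bond order that C9-C7 has made at the transition state of the trifluoroacetyl member, 29%, is smaller than that at the transition state of the nitro member, 39%. The other new bond, C8-C5, joins the methylene end to the carbon with the methoxy group. How far has that one come? The share of its change in bond order that C8-C5 has made at the transition state of the trifluoroacetyl member, 56%, is larger than that at the transition state of the nitro member, 49%. Within the trifluoroacetyl member, at the transition state of the trifluoroacetyl member, C8-C5 is further along than C9-C7.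

On the furan side, the two members are about the same in the charge on C8 and the charge on C9, all at the transition state. At the substituted vinyl carbon, the calculation has the charge on C7 at the transition state of the nitro member, -0.13 e, is more positive than that at the transition state of the trifluoroacetyl member, -0.24 e. Where does the step end? For the finished product, the reaction energy in electronic energy between the separate, relaxed molecules of the two sides at ωB97M-V/def2-TZVP//B3LYP-D3(BJ)/def2-SVP in the gas phase for the trifluoroacetyl member, -16.7 kcal/mol, is higher than that for the nitro member, -20.1 kcal/mol. At the methylene end, the charge on C5 at the transition state of the trifluoroacetyl member, -0.27 e, is more positive than that at the transition state of the nitro member, -0.31 e. Does the barrier go along with the charge on C5 in this pair? In this pair the lower barrier in electronic energy above the separated molecules at ωB97M-V/def2-TZVP//B3LYP-D3(BJ)/def2-SVP in the gas phase goes with the less negative charge on C5 at the transition state.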